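The ring of reacting atoms at the transition state has five members, and the reaction as drawn tells which: `N#C[C:9]#[N+:8][O-:1].COC(=O)[C:3](Cl)=[CH2:6]>>COC(=O)[C@:3]1(Cl)[O:1][N:8]=[C:9](C#N)[CH2:6]1`. O1, N8 and C9 come from the nitrile oxide, and C6 and C3 come from the alkene.

What does each partner bring? In the nitrile oxide a cyano group stands on C9, C9 is joined to N8 by a triple bond, and N8 carries O1 by a single bond, with a formal plus on N8 and a formal minus on O1. The alkene has a methylene end, C6, doubly bonded to C3, and C3 bears a chlorine atom and the methyl ester group.

Which ends meet? The drawn product settles it: C9 is bonded to C6, and O1 is bonded to C3. The chain O1, N8, C9 closes on the two alkene carbons, so C9-C6 forms and O1-C3 forms.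

What becomes of the old multiple bonds? C9-N8 drops to a double bond, and C6-C3 drops to a single bond. N8-O1 is drawn single on both sides of the arrow, and the product shows no formal charge on N8 or O1.

What does the product look like? It is a five-membered ring of one oxygen, one nitrogen and three carbons, with a carbon-nitrogen double bond inside it. The cyano group stays on C9, and C6 is now a ring methylene. C3 holds chlorine, the ester group, O1 and C6, four different neighbours, so it is a stereocentre, drawn in one configuration.

At the transition state of this step, the ester carbonyl group is s-cis to the reacting C6-C3 double bond. How high is the barrier that leads to this ring?

No structure was relaxed in a solvent: each number there rests on single points at the gas-phase geometries and is set against the gas phase; energies are electronic, at B3LYP-D3(BJ)/def2-SVP, the barrier counted from the complex of the two partners; 0.5 kcal/mol or less counts as about the same. The calculation finds a barrier of 14.7 kcal/mol in the gas phase.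

In acetonitrile the conductor-like model lowers the barrier by 1.4 kcal/mol and SMD lowers it by 2.0 kcal/mol. In toluene the conductor-like model lowers the barrier by 0.8 kcal/mol and SMD lowers it by 0.9 kcal/mol. Of the two solvents in the conductor-like model, acetonitrile gives the lower barrier, by 0.6 kcal/mol.

The charges are IAO charges. The labelled atoms are O1 and N8 of the nitrile oxide, C9 with its cyano group, and C3 and C6 of the alkene, and at them C9-C6 and O1-C3 form, C9-N8 drops to a double bond and C6-C3 drops to a single bond. At the transition state the labelled atoms bear 0.14 e less charge, signs aside, than at the reactant end of the path. Of every 100 steps computed alike whose labelled atoms bear over 0.10 e less charge, signs aside, at the transition state, acetonitrile in the conductor-like model lowers the barrier in 31, leaves it about the same in 36 and raises it in 33: this step is one of the 31 with the lower barrier; in SMD acetonitrile lowers this step's barrier.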